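A: The step as drawn: `CCOc1ccc[c:8]([O:9][C:1](C)=[S:6])c1>>CCOc1ccc[c:8]([S:6][C:1](C)=[O:9])c1`. Ring carbon C8 carries O9, and O9 sits on C1, which also bears a methyl group and a double bond to S6. An ethoxy group stands on the same ring, meta to C8.

B: Which bonds have to change?

A: C8-S6 forms and C8-O9 breaks. O9-C1 rises to a double bond and C1-S6 drops to a single bond.

A: As drawn, from left to right, this step is a 1,3 shift of an aryl group from oxygen to sulfur in O-aryl thiono compounds.

B: How high is the saddle point, then? And which number do we mean by "the barrier"? Which energy, and counted from where?

A: The level is ωB97M-V/def2-TZVP//B3LYP-D3(BJ)/def2-SVP in the gas phase, the energies are given in electronic energy and a barrier is counted from the reactant at its lowest located minimum, unless something else is named. The saddle point of this aryl transfer stands at a 45.2 kcal/mol barrier in electronic energy above the reactant at its lowest located minimum at ωB97M-V/def2-TZVP//B3LYP-D3(BJ)/def2-SVP in the gas phase.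

B: That is the bare electronic energy. What comes next?

A: The next term is zero-point energy. Going from electronic energy to electronic energy with zero-point energy at B3LYP-D3(BJ)/def2-SVP in the gas phase lowers the barrier, counted from the reactant at its lowest located minimum, by 1.7 kcal/mol.

B: Which barrier does that leave?

A: The step then has a 43.5 kcal/mol barrier in electronic energy with zero-point energy above the reactant at its lowest located minimum at ωB97M-V/def2-TZVP//B3LYP-D3(BJ)/def2-SVP in the gas phase.

B: And enthalpy? What is that quantity, exactly?

A: The enthalpy of activation is the difference in enthalpy between the transition state and the starting material. For this step the calculation has a 43.4 kcal/mol barrier in enthalpy above the reactant at its lowest located minimum at ωB97M-V/def2-TZVP//B3LYP-D3(BJ)/def2-SVP in the gas phase.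

B: Free energy?

A: The harmonic treatment gives a 44.0 kcal/mol barrier in free energy (harmonic, 1 atm) above the reactant at its lowest located minimum at ωB97M-V/def2-TZVP//B3LYP-D3(BJ)/def2-SVP in the gas phase.

B: What happens with the treatment of low modes?

A: Going from electronic energy to free energy (low modes after Grimme, 1 atm) at B3LYP-D3(BJ)/def2-SVP in the gas phase lowers the barrier, counted from the reactant at its lowest located minimum, by 1.4 kcal/mol. The step then stands at a 43.8 kcal/mol barrier in free energy (low modes after Grimme, 1 atm) above the reactant at its lowest located minimum at ωB97M-V/def2-TZVP//B3LYP-D3(BJ)/def2-SVP in the gas phase.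

B: And the standard state?

A: The molar standard state brings a 44.0 kcal/mol barrier in free energy (harmonic, 1 M) above the reactant at its lowest located minimum at ωB97M-V/def2-TZVP//B3LYP-D3(BJ)/def2-SVP in the gas phase. With the low-mode treatment, that state has a 43.8 kcal/mol barrier in free energy (low modes after Grimme, 1 M) above the reactant at its lowest located minimum at ωB97M-V/def2-TZVP//B3LYP-D3(BJ)/def2-SVP in the gas phase.

B: Now the zero. Everything so far starts from the lowest minimum of the reactant. Where does the count land from the minimum at the reactant end of the path?

A: From that minimum, the saddle point has a 44.4 kcal/mol barrier in electronic energy above the minimum at the reactant end of the path at ωB97M-V/def2-TZVP//B3LYP-D3(BJ)/def2-SVP in the gas phase.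

B: Where does the step lead?

A: The step has a -11.6 kcal/mol reaction energy in electronic energy between the minima at the two ends of the path at ωB97M-V/def2-TZVP//B3LYP-D3(BJ)/def2-SVP in the gas phase. The geometry level has a -10.3 kcal/mol reaction energy in electronic energy between the minima at the two ends of the path at B3LYP-D3(BJ)/def2-SVP in the gas phase.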